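In `Fc1cc(F)cc([C:6]([CH:5]=[C:4]=[O:8])=[O:9])c1`, C6 carries the carbonyl oxygen O9 and a phenyl ring with two fluorine atoms, C5 links C6 to the ketene carbon C4, and C4 bears the ketene oxygen O8. In `C[C:1]#[CH:3]`, the methyl group sits on C1, and C3 is the terminal carbon of the alkyne. The product side is `C[c:1]1[c:4](=[O:8])[cH:5][c:6](-c2cc(F)cc(F)c2)[o:9][cH:3]1`. Two bonds form, O9-C3 and C4-C1. In the drawing, C6-C5 rises to a double bond, O9-C6 and C5-C4 drop to single bonds, and C1-C3 drops from a triple to a double bond. The drawn product holds a six-membered ring. As drawn, from left to right, this step is a [4+2] cycloaddition of an alpha-oxoketene with an alkyne to a 4H-pyran-4-one.

The forecaster reasoned that C4 would be strongly electrophilic next to O8 and the conjugated ketone. It reasoned that C4-C1 should therefore change ahead of O9-C3. The alkyne would donate into C4, and O9 would then close on C3. The forecaster expected a central transition state because one bond should be well formed and the other barely started. The forecaster thought the methyl group on C1 would offer little stabilization. The two fluorine atoms should help a little, and the linear alkyne would have to bend. The forecaster expected a single continuous descent with no intermediate.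

Unless something else is named, an energy here is an electronic energy at B3LYP-D3(BJ)/def2-SVP in the gas phase, and a barrier is counted from the complex of the two partners. Charges are IAO charges and bond orders are Wiberg bond orders in the IAO basis.

Where does the transition state lie? The transition state comes at 34% of the stretch of the path in which the bonds change. The atoms to look at there are O9, C3, C4 and C1: at 34% of the stretch of the path in which the bonds change the electronic energy at B3LYP-D3(BJ)/def2-SVP in the gas phase is 20.9 kcal/mol above the complex of the two partners, with O9-C3 at 2.19 Å (bond order 0.19), C4-C1 at 2.09 Å (0.33). At the transition state, O9-C3 is less advanced than C4-C1. How far have the two forming bonds come at that point? The blind forecast that the transition state would be central does not hold: the two forming bonds have made 24% of their change in bond order at the transition state, on average: by that measure (under 40% early, over 60% late) it is early; where it lies on the way, in per cent of the stretch, is another measure. On the sequence along the path, the blind forecast that C4-C1 would change before O9-C3 along the path has the numbers leaning for it: they put C4-C1 ahead, though not by enough on every measure for a firm call.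

How high is the climb? The calculation finds a 27.3 kcal/mol barrier in electronic energy above the complex of the two partners at ωB97M-V/def2-TZVP//B3LYP-D3(BJ)/def2-SVP in the gas phase. The path itself carries a 20.9 kcal/mol barrier in electronic energy above the complex of the two partners at B3LYP-D3(BJ)/def2-SVP in the gas phase. The blind forecast of 24.0 kcal/mol for the barrier in electronic energy above the complex of the two partners at B3LYP-D3(BJ)/def2-SVP in the gas phase came out 3.1 kcal/mol too high.

As for the shape of the path, the blind forecast that the path would run in one stage holds: the path has a single stage. Next in view are O9-C3 and C4-C1 once more: at 96% of the stretch of the path in which the bonds change the electronic energy at B3LYP-D3(BJ)/def2-SVP in the gas phase is 32.7 kcal/mol below the complex of the two partners, with O9-C3 at 1.51 Å (bond order 0.97), C4-C1 at 1.51 Å (0.99). The point at 96% of that stretch is not the path's end: its energy stands 25.0 kcal/mol above the minimum at the product end of the path. The calculation gives a reaction energy in electronic energy between the minima at the two ends of the path at B3LYP-D3(BJ)/def2-SVP in the gas phase that comes to -57.7 kcal/mol.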